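The two partners are `C/[CH:2]=[N:1]/O` and `[H]/N=[CH:3]/[NH:4]C`. In the first, C2 carries a methyl group and a hydrogen and is doubly bonded to N1, which bears a hydroxyl group. In the second, C3 carries a hydrogen, is doubly bonded to an unsubstituted imine nitrogen and is singly bonded to N4, which bears a methyl group and a hydrogen. The product is `[H]/N=[CH:3]/[CH:2](C)[N:1](O)[NH:4]C`. Comparing the drawn structures, C3-C2 forms, N4-N1 forms and N4-C3 breaks, while C2-N1 drops to a single bond. The four reacting atoms C2, N1, N4 and C3 make up a ring of four atoms at the transition state.

From the structures one would expect a costly exchange of a single bond across a double bond in so small a ring. The forecaster reasoned that C2 should be the electrophilic end of its double bond, and, mistakenly, that C3 should be made weakly nucleophilic by the lone pair on N4, which in an amidine makes the imine nitrogen nucleophilic, not the carbon. The forecaster thought that the hydroxyl group would make N1 a poor acceptor for a second nitrogen. It reasoned that the carbon-carbon bond should therefore come first, much as in an addition to an imine. Only then would C3 release N4, which was expected to swing over to N1. The forecaster pictured a path through one transition state that would run in two stages. The forecaster judged that the saddle point should be central, since the cleavage of the carbon-nitrogen bond was expected to carry the cost while the carbon-carbon bond would already be partly made.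

Two conventions come before the numbers. On the energies, barriers are counted from the complex of the two partners; unless something else is named they are given in electronic energy, in the gas phase, at B3LYP-D3(BJ)/def2-SVP. On the bonds, bond orders are Wiberg bond orders in the IAO basis and charges are IAO charges.

The path is followed from the reactant end, and the thing to look at on the way up is the contact between the two carbon atoms set against the bond that holds N4 on C3. In the calculation, at 26% of the stretch of the path in which the bonds change the electronic energy at B3LYP-D3(BJ)/def2-SVP in the gas phase is 69.5 kcal/mol above the complex of the two partners, with C3-C2 at 1.85 Å (bond order 0.43), N4-N1 at 2.15 Å (0.14), N4-C3 at 1.47 Å (0.94). The place of the saddle point is the next question: the transition state comes at 46% of the stretch of the path in which the bonds change. Just beyond it, what matters is how the three bonds of the ring stand beside one another: at 50% of the stretch of the path in which the bonds change the electronic energy at B3LYP-D3(BJ)/def2-SVP in the gas phase is 83.8 kcal/mol above the complex of the two partners, with C3-C2 at 1.62 Å (bond order 0.83), N4-N1 at 1.79 Å (0.71), N4-C3 at 1.61 Å (0.72).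

As to where the saddle point lies among the bond changes, the blind forecast that the transition state would be central holds: judged by how far the bond changes have come, the transition state is central. Concerning the sequence of the carbon-carbon bond and the breaking bond, the forecast that C3-C2 would change before N4-C3 along the path holds: along the path C3-C2 changes before N4-C3. For the two forming bonds, along the path N4-N1 lags behind C3-C2. The blind forecast that the path would run in two stages does not hold: the path has a single stage.

What remains is the height of the climb. The top of the path corresponds to an 84.9 kcal/mol barrier in electronic energy above the complex of the two partners at B3LYP-D3(BJ)/def2-SVP in the gas phase. A single-point energy on the same geometries yields an 87.8 kcal/mol barrier in electronic energy above the complex of the two partners at ωB97M-V/def2-TZVP//B3LYP-D3(BJ)/def2-SVP in the gas phase. On that height, the blind forecast of 44.0 kcal/mol for the barrier in electronic energy above the complex of the two partners at B3LYP-D3(BJ)/def2-SVP in the gas phase came out 40.9 kcal/mol too low.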